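`[CH2:6]=[S+:1][O-:3].O=[N+]([O-])c1ccc([C:8]#[CH:4])cc1`

C6-C8 and O3-C4 are the two bonds to be made in `[CH2:6]=[S+:1][O-:3].O=[N+]([O-])c1ccc([C:8]#[CH:4])cc1>>O=[N+]([O-])c1ccc([C:8]2=[CH:4][O:3][S:1][CH2:6]2)cc1`.

As drawn, from left to right, this step is a 1,3-dipolar cycloaddition of a sulfine (a thiocarbonyl oxide) to an alkyne.

What are the two molecules on the left? The sulfine `[CH2:6]=[S+:1][O-:3]` is a chain of three heavy atoms. C6, a methylene end, is double-bonded to S1, and S1 is bonded to O3. The drawing puts a positive formal charge on S1 and a negative one on O3.

The alkyne `[CH:4]#[C:8]c1ccc([N+](=O)[O-])cc1` has its triple bond between C4 and C8. C4 is the terminal carbon and carries one hydrogen. C8 carries a benzene ring, and that ring has a nitro group para to C8.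

What stands on the right? The one product, `O=[N+]([O-])c1ccc([C:8]2=[CH:4][O:3][S:1][CH2:6]2)cc1`, contains a five-membered ring that runs from C8 through C4, O3, S1 and C6 and back to C8. The ring has three carbons, one oxygen and one sulfur. The benzene ring with its nitro group stands on C8, and S1 and O3 have no formal charge.

Which drawn bonds change their order? C6-S1 drops to a single bond. C8-C4 drops from a triple to a double bond, and this is the one double bond of the new ring. As drawn, no bond breaks outright.

The geometries come from B3LYP-D3(BJ)/def2-SVP and stay the same at both levels; electronic energies in the gas phase are used throughout; reaction energies are differences between the separate, relaxed molecules of the two sides. The reaction energy of this step is -66.7 kcal/mol at B3LYP-D3(BJ)/def2-SVP, -47.6 kcal/mol at B3LYP-D3(BJ)/def2-TZVP: a shift of +19.1 kcal/mol. In this class, with 679 steps counted, the shift has its median at +19.0 kcal/mol; +17.7 kcal/mol to +20.7 kcal/mol holds eight of ten; among those counted, this step lies inside that span. On a further step of the class, the estimate of the reaction energy at B3LYP-D3(BJ)/def2-TZVP is the value at B3LYP-D3(BJ)/def2-SVP plus 19.0 kcal/mol, allowing 1.7 kcal/mol, that span's farthest reach from its median; it is the shift's spread that the margin measures: how near either level comes to the true value is another matter. Applied to this step, the rule turns -66.7 kcal/mol into -47.7 kcal/mol (plus 19.0 kcal/mol), against -47.6 kcal/mol at B3LYP-D3(BJ)/def2-TZVP, 0.1 kcal/mol away, inside the margin.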